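Student: How much does the barrier of this step depend on the level of theory, for `C[C:3](C)=[N+:9]=[N-:4].O=[N+]([O-])c1ccc(C[C:7]#[CH:6])cc1>>C[C:3]1(C)[N:9]=[N:4][CH:6]=[C:7]1Cc1ccc([N+](=O)[O-])cc1`?

Tutor: Let us read the structures together before we come to any energy. Two bonds form, C3-C7 and N4-C6, and none breaks as drawn. C3 is the diazo carbon, carrying two methyl groups, and N4 is the terminal nitrogen of that same unit. On the other partner, C6 is the end carbon of the alkyne, bearing its hydrogen, and C7 is the inner alkyne carbon, bearing the methylene that leads to the nitro-substituted benzene ring. C3-N9 drops to a single bond. C7-C6 starts triple and ends double in the drawing. The product holds a five-membered ring made of C3, N9, N4, C6 and C7. The step drawn here, read from left to right, is a 1,3-dipolar cycloaddition of a diazo compound to an alkyne.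

At the saddle point the reacting atoms form a ring of five atoms. That saddle point and the minima on both sides were optimised at B3LYP-D3(BJ)/def2-SVP, and every other level in this answer is a single point on those geometries. Two questions are open. What does each of the other levels do to the barrier? And how high is the barrier at each level?

The setting, unless another is named: electronic energy, B3LYP-D3(BJ)/def2-SVP, the gas phase, with a barrier measured from the separated molecules.

Take first the level that differs from the geometry's own in its basis set alone: going from B3LYP-D3(BJ)/def2-SVP to B3LYP-D3(BJ)/6-31G(d)//B3LYP-D3(BJ)/def2-SVP, in electronic energy in the gas phase, lowers the barrier, counted from the separated molecules, by 1.5 kcal/mol. Next comes the level that differs in its functional alone: going from B3LYP-D3(BJ)/def2-SVP to PBE0-D3(BJ)/def2-SVP//B3LYP-D3(BJ)/def2-SVP, in electronic energy in the gas phase, moves the barrier, counted from the separated molecules, by 0.4 kcal/mol: the two values count as about the same. The remaining level differs in both functional and basis set: going from B3LYP-D3(BJ)/def2-SVP to ωB97M-V/def2-TZVP//B3LYP-D3(BJ)/def2-SVP, in electronic energy in the gas phase, raises the barrier, counted from the separated molecules, by 3.3 kcal/mol.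

Now for the barriers themselves, in the same order of levels. With the saddle point and the minima on both sides kept as optimised at B3LYP-D3(BJ)/def2-SVP, the barrier in electronic energy above the separated molecules in the gas phase comes to 9.5 kcal/mol at B3LYP-D3(BJ)/def2-SVP, 8.0 kcal/mol at B3LYP-D3(BJ)/6-31G(d), 9.1 kcal/mol at PBE0-D3(BJ)/def2-SVP and 12.8 kcal/mol at ωB97M-V/def2-TZVP.

What about the reaction energy of the step? The geometry's own level gives the step a -57.1 kcal/mol reaction energy in electronic energy between the separate, relaxed molecules of the two sides at B3LYP-D3(BJ)/def2-SVP in the gas phase. In the same order of levels, next stands a -61.0 kcal/mol reaction energy in electronic energy between the separate, relaxed molecules of the two sides at B3LYP-D3(BJ)/6-31G(d)//B3LYP-D3(BJ)/def2-SVP in the gas phase. Then comes a -65.3 kcal/mol reaction energy in electronic energy between the separate, relaxed molecules of the two sides at PBE0-D3(BJ)/def2-SVP//B3LYP-D3(BJ)/def2-SVP in the gas phase. The series closes with a -60.4 kcal/mol reaction energy in electronic energy between the separate, relaxed molecules of the two sides at ωB97M-V/def2-TZVP//B3LYP-D3(BJ)/def2-SVP in the gas phase.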